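`C/[CH:9]=[CH:4]/[CH2:5][O:7]/[CH:6]=[CH:3]/c1ccoc1`

Let us start with the bonds. C3-C9 forms, and O7-C5 breaks. Around them the drawn structures shift their double bonds: C6-O7 rises to a double bond and C5-C4 rises to a double bond, while C3-C6 drops to a single bond and C4-C9 drops to a single bond. We write the reactant as `C/[CH:9]=[CH:4]/[CH2:5][O:7]/[CH:6]=[CH:3]/c1ccoc1` and the product as `C[C@@H:9]([CH:4]=[CH2:5])[C@@H:3](c1ccoc1)[CH:6]=[O:7]`. The chain runs from C3 through C6, O7, C5 and C4 to C9, and the furyl group stands on C3, the methyl group on C9. In the product C6 and O7 make up an aldehyde, and C4 and C5 a vinyl group.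

At the saddle point the reacting atoms form a ring of six atoms, in a chair shape. The saddle point and the minima on both sides of it were optimised at B3LYP-D3(BJ)/def2-SVP, and each further level is a single point on those structures.

What do we want to know? How high is the barrier at the level of the geometries, and what do the other levels give for the same saddle point? By how much does each of them differ from the level of the geometries?

We fix our convention before any energy goes on the board: unless something else is named, an energy here is an electronic energy at B3LYP-D3(BJ)/def2-SVP in the gas phase, and a barrier is counted from the reactant at its lowest located minimum.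

Now the barriers, and here keeping the structures of the saddle point and of the minima on both sides as B3LYP-D3(BJ)/def2-SVP gave them, the barrier in electronic energy above the reactant at its lowest located minimum in the gas phase is 24.5 kcal/mol at B3LYP-D3(BJ)/def2-SVP, 27.7 kcal/mol at B3LYP/6-31G(d), 22.3 kcal/mol at B3LYP-D3(BJ)/6-31G(d), 30.4 kcal/mol at M06-2X/6-311+G(d,p), 31.9 kcal/mol at M06-2X/6-31G(d) and 30.4 kcal/mol at ωB97X-D/def2-TZVP.

The reaction energies get a corner of the board to themselves. At the level of the geometries we have a reaction energy in electronic energy between the separate, relaxed molecules of the two sides at B3LYP-D3(BJ)/def2-SVP in the gas phase that comes to -10.5 kcal/mol. Next to it we write a reaction energy in electronic energy between the separate, relaxed molecules of the two sides at B3LYP/6-31G(d)//B3LYP-D3(BJ)/def2-SVP in the gas phase that comes to -6.8 kcal/mol. With the dispersion term in the name we find a reaction energy in electronic energy between the separate, relaxed molecules of the two sides at B3LYP-D3(BJ)/6-31G(d)//B3LYP-D3(BJ)/def2-SVP in the gas phase that comes to -11.5 kcal/mol. Then comes a reaction energy in electronic energy between the separate, relaxed molecules of the two sides at M06-2X/6-311+G(d,p)//B3LYP-D3(BJ)/def2-SVP in the gas phase that comes to -12.6 kcal/mol. Beside that stands a reaction energy in electronic energy between the separate, relaxed molecules of the two sides at M06-2X/6-31G(d)//B3LYP-D3(BJ)/def2-SVP in the gas phase that comes to -11.4 kcal/mol. The list closes with a reaction energy in electronic energy between the separate, relaxed molecules of the two sides at ωB97X-D/def2-TZVP//B3LYP-D3(BJ)/def2-SVP in the gas phase that comes to -13.1 kcal/mol.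

Now the shifts of the barrier, in the same order of levels. Going from B3LYP-D3(BJ)/def2-SVP to B3LYP/6-31G(d)//B3LYP-D3(BJ)/def2-SVP, in electronic energy in the gas phase, raises the barrier, counted from the reactant at its lowest located minimum, by 3.2 kcal/mol. Going from B3LYP-D3(BJ)/def2-SVP to B3LYP-D3(BJ)/6-31G(d)//B3LYP-D3(BJ)/def2-SVP, in electronic energy in the gas phase, lowers the barrier, counted from the reactant at its lowest located minimum, by 2.2 kcal/mol. Going from B3LYP-D3(BJ)/def2-SVP to M06-2X/6-311+G(d,p)//B3LYP-D3(BJ)/def2-SVP, in electronic energy in the gas phase, raises the barrier, counted from the reactant at its lowest located minimum, by 5.9 kcal/mol. Going from B3LYP-D3(BJ)/def2-SVP to M06-2X/6-31G(d)//B3LYP-D3(BJ)/def2-SVP, in electronic energy in the gas phase, raises the barrier, counted from the reactant at its lowest located minimum, by 7.5 kcal/mol. Going from B3LYP-D3(BJ)/def2-SVP to ωB97X-D/def2-TZVP//B3LYP-D3(BJ)/def2-SVP, in electronic energy in the gas phase, raises the barrier, counted from the reactant at its lowest located minimum, by 5.9 kcal/mol.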